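The acetyl member is `CC(=O)[C:5]([CH-:9][N+:10](C)=[CH2:1])=[C:8](C)[CH3:4]>>CC(=O)/[C:5](=[CH:9]/[N:10](C)[CH3:1])[C:8](C)=[CH2:4]`, and the ethyl member is `CC[C:5]([CH-:9][N+:10](C)=[CH2:1])=[C:8](C)[CH3:4]>>CC/[C:5](=[CH:9]/[N:10](C)[CH3:1])[C:8](C)=[CH2:4]`.

One class holds both reactions shown: taken from left to right as drawn, either one is a [1,6] shift of hydrogen from a methyl group, cis to the dipole on the far carbon of the vinyl group, to the methylene end of a vinyl azomethine ylide, giving an N-methyl-1-aminodiene.

Both reactions share one chain of atoms, C1, N10, C9, C5, C8 and C4, and one hydrogen, H4. On the left-hand side of each stands a vinyl azomethine ylide: N10 carries the formal positive charge and a double bond to the methylene carbon C1, C9 carries the formal negative charge, and C5 is doubly bonded to C8. One of the two methyl groups on C8 has C4 as its carbon, and H4 is one of its hydrogens. On the right-hand side of each stands an uncharged aminodiene, in which C1 is a methyl carbon on N10 and C4 is a terminal methylene carbon on C8. The bond H4-C1 forms and the bond H4-C4 breaks. C5-C9 and C4-C8 each rise to a double bond, while C8-C5 and N10-C1 each drop to a single bond. The one group that is changed sits on C5, on both sides of the reaction: an acetyl group in the acetyl member, an ethyl group in the ethyl member. C5 is itself an atom whose bonds change. The two carbons that H4 is bonded to are C4, two bonds from C5, and C1, three bonds from C5.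

The reaction energies compared are electronic ones, for the gas phase; both reaction energies are defined alike: the difference between the reactant and the product, each at its lowest located minimum, with the left-hand side subtracted; structures are not part of the comparison: reactants and products are those optimised at B3LYP-D3(BJ)/def2-SVP for both levels; reaction energies are ranked with their signs, the more negative being the lower, and not ranked at 1.0 kcal/mol or less apart.

The reaction energies at B3LYP-D3(BJ)/def2-SVP are -28.3 kcal/mol (the acetyl member) and -22.2 kcal/mol (the ethyl member), so that the acetyl member lies 6.1 kcal/mol lower.

The acetyl member has a reaction energy of -30.0 kcal/mol at ωB97M-V/def2-TZVP, the ethyl member one of -25.5 kcal/mol; the difference comes to 4.5 kcal/mol, and the lower value belongs to the acetyl member.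

Run the ethyl member's reaction forwards and the acetyl member's backwards, on paper: the energy of that exchange is the ethyl member's reaction energy less the acetyl member's.

As the level changes, the acetyl member's reaction energy shifts by -1.7 kcal/mol, the ethyl member's by -3.3 kcal/mol; with its sign, the difference is +6.1 kcal/mol before and +4.5 kcal/mol after the change, 1.6 kcal/mol apart.

For this class the count runs over 58 pairs, which draw on 63 reactions: the median shift of a reaction energy is 4.7 kcal/mol in size, the median change of a difference 0.6 kcal/mol; eight in ten differences change by 1.1 kcal/mol or less; ranking is possible at B3LYP-D3(BJ)/def2-SVP for 51 pairs: at ωB97M-V/def2-TZVP the ranking comes out the same in 48, opposite in none, too close to call in 3; this pair was itself counted for the class.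

For one more pair from the class, carry the difference at B3LYP-D3(BJ)/def2-SVP over unchanged; eight times out of ten the difference at ωB97M-V/def2-TZVP lies within 1.1 kcal/mol of that; of the 51 ranked pairs the ranking survives in 48; for a single reaction energy the median shift is 4.7 kcal/mol: at least twice a difference's 0.6 kcal/mol; whether either level is right in itself, these counts do not say.

This pair's own difference changes by 1.6 kcal/mol between the two settings, outside the rule's 1.1 kcal/mol; and the acetyl member keeps the lower reaction energy from B3LYP-D3(BJ)/def2-SVP to ωB97M-V/def2-TZVP.

How often such an estimate holds was counted on some computed cases of the class; for further cases it may hold less often.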